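The bonds to make and break, named atom by atom, come straight from the drawing: `COc1ccc([C:2](=[O:9])[CH:7]=[C:5]=[O:1])cc1.FC(F)(F)[CH:6]=[O:10]>>COc1ccc([C:2]2=[CH:7][C:5](=[O:1])[O:10][C@@H:6](C(F)(F)F)[O:9]2)cc1`. The step drawn here, read from left to right, is a [4+2] cycloaddition of an alpha-oxoketene with a carbonyl compound to a 1,3-dioxin-4-one. Two bonds have to be made: O9-C6 and C5-O10. Every atom of the two starting molecules ends up in the one product, and no pair of bonded atoms comes apart; what goes are second bonds. C6-O10, O9-C2 and C7-C5 each drop to a single bond, and C2-C7 rises to a double bond.

On the left stands the oxoketene. A para-methoxyphenyl ring carries C2, a ketone carbon with O9 as its oxygen. C2 is joined to C7, a carbon with one hydrogen, and C7 is doubly bonded to C5, the ketene carbon, which also bears O1. Its partner is trifluoroacetaldehyde, in which C6 bears one hydrogen and the trifluoromethyl group and is doubly bonded to O10.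

On the right stands a single molecule with a new six-membered ring. In it, O9 links C2 to C6, and O10 links C6 to C5. C2 is now an alkene carbon bearing the aryl ring and O9. C5 has C7, O10 and its carbonyl oxygen O1 around it. C6 has two ring oxygens, a hydrogen and the trifluoromethyl group, and the product is drawn with one configuration at this stereocentre.

The comparison is of electronic energies in the gas phase; reaction energies are differences between the separate, relaxed molecules of the two sides; both levels are run on one set of geometries, from B3LYP-D3(BJ)/def2-SVP. At B3LYP/def2-SVP this step's reaction energy is -31.8 kcal/mol; at B3LYP-D3(BJ)/def2-SVP it is -37.0 kcal/mol: the reaction energy shifts by -5.2 kcal/mol. Among the 473 steps counted for this class, the shift has its median at -6.1 kcal/mol; -7.6 kcal/mol to -4.3 kcal/mol holds eight of ten; among those counted, this step lies inside that span. On a further step of the class, its reaction energy at B3LYP/def2-SVP less 6.1 kcal/mol stands for the one at B3LYP-D3(BJ)/def2-SVP, allowing 1.8 kcal/mol (how far that span reaches from its median); what the margin covers is the shift's spread among the counted steps, not the error of either level. For this step the rule yields -31.8 kcal/mol less 6.1 kcal/mol, that is -37.9 kcal/mol; the calculation at B3LYP-D3(BJ)/def2-SVP has -37.0 kcal/mol, 0.9 kcal/mol away, inside the margin.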